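`COC[C:4](COC)=[S+:5][O-:7].C[C:8]#[CH:9]>>COC[C:4]1(COC)[S:5][O:7][C:8](C)=[CH:9]1`

`C[C:4](C)=[S+:5][O-:7].C[C:8]#[CH:9]>>C[C:4]1(C)[S:5][O:7][C:8](C)=[CH:9]1`

The two reactions drawn here belong to one class: read from left to right, each is a 1,3-dipolar cycloaddition of a sulfine (a thiocarbonyl oxide) to an alkyne.

Both reactions share one alkyne, propyne, in which C8 carries a methyl group and the terminal carbon C9 carries a hydrogen atom. Both also share one reacting unit in the sulfine: C4 is doubly bonded to S5, and S5, formally positive, is bonded to the formally negative O7. In each reaction two bonds form, C4-C9 and O7-C8. The C4-S5 double bond drops to a single bond, and the C9-C8 triple bond drops to a double bond; no bond breaks entirely. The one group that differs stands directly on C4, an atom that gains a bond. In the methoxymethyl member, C4 carries two methoxymethyl groups, each with its ether oxygen one carbon away from C4; in the methyl member, C4 carries two methyl groups. Each product is a neutral five-membered ring running through C4, S5, O7, C8 and C9 and closing back to C4, with a double bond between C8 and C9. The ring of the methoxymethyl member has two methoxymethyl groups on its saturated carbon, and that of the methyl member has two methyl groups there.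

Every barrier below is computed at B3LYP-D3(BJ)/def2-SVP in the gas phase; no lower barrier is named where the two lie within 1.0 kcal/mol; the two barriers have one kind of zero: the separated molecules; each structure is optimised at B3LYP-D3(BJ)/def2-SVP, and the harmonic frequencies are computed on it at the same level; to get the zero-point-corrected energy, the harmonic vibrations' zero-point energy is added to the electronic energy.

The methoxymethyl member's barrier stands at 9.3 kcal/mol and the methyl member's at 14.2 kcal/mol in electronic energy; the gap is 4.9 kcal/mol, and the lower barrier is the methoxymethyl member's.

The barriers in the zero-point-corrected energy are 10.5 kcal/mol for the methoxymethyl member and 15.4 kcal/mol for the methyl member: the methoxymethyl member has the lower one, by 4.9 kcal/mol.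

Going from electronic energy to the zero-point-corrected energy, the barrier of the methoxymethyl member moves by +1.2 kcal/mol, that of the methyl member by +1.2 kcal/mol; the gap, the methyl member's barrier less the methoxymethyl member's, stays at +4.9 kcal/mol: no move, to the tenth.

Taking the counted pairs of the class together, 562 pairs of 457 reactions, the median size of a barrier's move is 1.0 kcal/mol, that of a gap's move 0.1 kcal/mol; 0.3 kcal/mol or less holds for eight of ten gaps; of the 276 pairs whose gap is called in electronic energy, the order is kept in the zero-point-corrected energy by 256, turned round by none and too close to call for 20; the count holds this pair too.

When a further pair of the class is taken up, the estimate of the gap in the zero-point-corrected energy is the gap in electronic energy, to within 0.3 kcal/mol in eight cases of ten; against a gap's 0.1 kcal/mol, a barrier's own median move is 1.0 kcal/mol: twice as much or more; none of these numbers says how accurate the harmonic treatment is.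

For this pair the gap's move is 0.0 kcal/mol: within the 0.3 kcal/mol of eight in ten; the pair's order holds: the methoxymethyl member has the lower barrier in electronic energy and in the zero-point-corrected energy.

How often such an estimate holds was counted on some computed cases of the class; for further cases it may hold less often.

The def2-SVP basis is too small for the bonds of oxidised sulfur. Outside that comparison, on the same geometries, the more reliable ωB97M-V/def2-TZVP gives electronic barriers of 19.7 kcal/mol for the methoxymethyl member and 23.6 kcal/mol for the methyl member.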